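`[CH:1]#[N+:3][CH2-:6].C[C:8](C)=[CH:4]Oc1ccccc1`

Notes to self, reading the structures before anything else. On the alkene, C8 carries two methyl groups and no hydrogen, while C4 carries one hydrogen and the phenoxy group, attached through its oxygen. So each end of that double bond has a different set of neighbours. On the other partner, N3 stands between C1 and C6. C1 carries one hydrogen and has a triple bond to N3, which bears the formal plus charge. C6 is a methylene end with the formal minus charge.

The reaction as drawn is `[CH:1]#[N+:3][CH2-:6].C[C:8](C)=[CH:4]Oc1ccccc1>>C[C:8]1(C)[CH:1]=[N:3][CH2:6][C@H:4]1Oc1ccccc1`.

As drawn, from left to right, this step is a 1,3-dipolar cycloaddition of a nitrile ylide to an alkene.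

Two bonds form, C1-C8 and C6-C4, and C8-C4 drops to a single bond. The drawn product has a five-membered ring with one nitrogen in it. In that ring, C1 keeps its hydrogen and has a double bond to N3, C6 is a methylene between N3 and C4, and C4 still holds the phenoxy group. The two methyl groups stay on C8. Neither they nor the phenyl ring take part in any bond that changes as drawn.

Conventions for these notes: the setting, unless another is named: electronic energy, B3LYP-D3(BJ)/def2-SVP, the gas phase, with a barrier measured from the complex of the two partners. And by bond order is meant the Wiberg bond order in the IAO basis, by charge the IAO charge. The path runs in one stage.

How high is the barrier on this path? The calculation finds a barrier that comes to 15.3 kcal/mol in electronic energy above the complex of the two partners at B3LYP-D3(BJ)/def2-SVP in the gas phase. Right beside it stands a barrier that comes to 17.5 kcal/mol in electronic energy above the complex of the two partners at ωB97M-V/def2-TZVP//B3LYP-D3(BJ)/def2-SVP in the gas phase.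

Where does the transition state lie? The transition state lies at 31% of the stretch of the path in which the bonds change. Judged by how far the bond changes have come at the transition state, 25% on average (under 40% early, over 60% late), the transition state is early; the per cent of the stretch says where it lies on the way, which is another measure.

Now the atoms to watch are C1 and C8, then C6 and C4. For these two pairs, at 50% of the stretch of the path in which the bonds change, the electronic energy at B3LYP-D3(BJ)/def2-SVP in the gas phase is 9.0 kcal/mol above the complex of the two partners, with C1-C8 at 2.12 Å (bond order 0.52), C6-C4 at 2.33 Å (0.50).

Stay with C1-C8 and C6-C4 for the next look: at 96% of that stretch the energy is -42.7 kcal/mol, with C1-C8 at 1.63 Å (bond order 0.93), C6-C4 at 1.83 Å (0.88).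

From the point at 96% of that stretch the energy has 16.9 kcal/mol yet to fall to the minimum at the product end of the path. The step has a -59.6 kcal/mol reaction energy in electronic energy between the minima at the two ends of the path at B3LYP-D3(BJ)/def2-SVP in the gas phase. On the same geometries the more reliable ωB97M-V/def2-TZVP gives this step a reaction energy of -68.6 kcal/mol.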